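Two bonds have to form and two have to break in `[BH3-:9][NH3+:8].C[C:2](CC1CC1)=[O:5]>>[BH2:9][NH2:8].C[C@@H:2](CC1CC1)[OH:5]`: H8-O5 and H9-C2 are the new bonds, and H8-N8 and B9-H9 are lost. C2-O5 drops to a single bond.

Where do the two hydrogens come from? The left-hand partner, `[BH3-:9][NH3+:8]`, is a boron joined to a nitrogen, with three hydrogens on each. H9 is one of the three on B9, and H8 is one of the three on N8. As drawn, B9 bears a formal negative charge and N8 a formal positive one.

Where do they go? The other partner is the ketone `C[C:2](CC1CC1)=[O:5]`. Its carbonyl carbon C2 carries a methyl group and a cyclopropylmethyl group, and its oxygen O5 is doubly bonded to C2 and carries no hydrogen. The cyclopropyl ring of the ketone has three carbon atoms, and all of its bonds stay as drawn. H9 goes to C2 and H8 goes to O5, and each hydrogen ends on one of the two atoms of the carbonyl group.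

What is left on each side? The boron partner ends as `[BH2:9][NH2:8]`: B9 and N8 remain bonded to each other, each with two hydrogens, and neither bears a formal charge. The ketone ends as the alcohol `C[C@@H:2](CC1CC1)[OH:5]`: C2 now holds four different substituents, namely the former H9, O5, the methyl group and the cyclopropylmethyl group, and O5 holds the former H8.

All of these changes belong to one step, with one saddle point between the two partners and the two products. How high is that saddle point?

No structure was relaxed in a solvent: each number there rests on single points at the gas-phase geometries and is set against the gas phase; energies are electronic, at B3LYP-D3(BJ)/def2-SVP, the barrier counted from the complex of the two partners; 0.5 kcal/mol or less counts as about the same. The calculation finds a barrier of 14.2 kcal/mol in the gas phase for this step.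

For acetonitrile, the conductor-like model raises the barrier by 4.2 kcal/mol; SMD raises it by 5.7 kcal/mol. For toluene, the conductor-like model raises the barrier by 2.3 kcal/mol; SMD raises it by 2.6 kcal/mol. Of the two solvents in the conductor-like model, acetonitrile gives the higher barrier, by 1.9 kcal/mol.

The charges are IAO charges. The named atoms are the carbonyl carbon C2 and oxygen O5 of the ketone, boron B9 and nitrogen N8 of the other partner, and the hydrogens H8 and H9: H8-O5 and H9-C2 form, H8-N8 and B9-H9 break, and C2-O5 drops to a single bond. At the transition state the named atoms bear about as much charge, signs aside, as at the reactant end of the path. Take 100 steps computed alike whose named atoms bear about as much charge, signs aside, at the transition state: acetonitrile in the conductor-like model lowers the barrier in 55 of them, leaves it about the same in 33 and raises it in 12; this step is among the 12 with the higher barrier; in SMD acetonitrile raises this step's barrier.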